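I start from what is drawn. The trifluoromethyl member is `FC(F)(F)/[CH:7]=[CH:3]/[O:5][CH2:1][C:9]#[CH:8]`. The phenoxy member is `c1ccc(O/[CH:7]=[CH:3]/[O:5][CH2:1][C:9]#[CH:8])cc1`. The chain on O5 is the same in both: C1, then C9, then C8, with a triple bond between C9 and C8. O5 also carries C3, and C3 is double-bonded to C7. The varied group stands on C7, and nothing else differs. So the change sits directly on a reacting atom, one that gains a bond.

Now I write out the step for one member: `FC(F)(F)/[CH:7]=[CH:3]/[O:5][CH2:1][C:9]#[CH:8]>>FC(F)(F)[C@H:7]([CH:8]=[C:9]=[CH2:1])[CH:3]=[O:5]`. C7-C8 forms. O5-C1 breaks. C3-O5 rises to a double bond. C7-C3 drops to a single bond. C1-C9 rises to a double bond, and C9-C8 drops to a double bond. I count C1, C9, C8, C7, C3 and O5. The reacting atoms form a ring of six atoms at the transition state.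

What would the group on C7 do? The forecaster reasoned that O5-C1 would break ahead of the forming C7-C8 bond. It reasoned that negative charge would then build up over O5, C3 and C7. A trifluoromethyl group on C7 should stabilise that charge. The forecaster thought a phenoxy group would be unfavourable there, since it would donate into a carbon turning electron-rich. The forecaster expected the trifluoromethyl member to have the lower barrier and guessed the size of the gap.

The level is ωB97M-V/def2-TZVP//B3LYP-D3(BJ)/def2-SVP in the gas phase and the energies are given in electronic energy, unless something else is named; a barrier is counted from the reactant at its lowest located minimum. On the order of the two barriers, the blind forecast that the trifluoromethyl member would have the lower barrier does not hold: the barrier in electronic energy above the reactant at its lowest located minimum at ωB97M-V/def2-TZVP//B3LYP-D3(BJ)/def2-SVP in the gas phase for the trifluoromethyl member, 33.0 kcal/mol, is higher than that for the phenoxy member, 29.6 kcal/mol. The blind forecast of 2.0 kcal/mol for the gap by which the trifluoromethyl member would lie below the other, both barriers taken in electronic energy above the reactant at its lowest located minimum at ωB97M-V/def2-TZVP//B3LYP-D3(BJ)/def2-SVP in the gas phase, came out 5.4 kcal/mol too large. I write the difference down once: the barrier in electronic energy above the reactant at its lowest located minimum at ωB97M-V/def2-TZVP//B3LYP-D3(BJ)/def2-SVP in the gas phase of the trifluoromethyl member lies 3.4 kcal/mol above that of the phenoxy member.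

Now I look at each member's transition state. The group stands on C7. The bond to ask about there is C7-C8. C7-C8 at the transition state of the trifluoromethyl member, 2.19 Å, is shorter than that bond at the transition state of the phenoxy member, 2.30 Å. Next I take the bond that breaks. O5-C1 at the transition state of the trifluoromethyl member, 1.81 Å, is shorter than that bond at the transition state of the phenoxy member, 1.85 Å.

How far have these two bonds come? The bond orders are of Wiberg's kind, in the IAO basis, at B3LYP-D3(BJ)/def2-SVP. The mean share of their change in bond order that the two forming and breaking bonds have made at the transition state of the phenoxy member, 38%, and that at the transition state of the trifluoromethyl member, 40%, are about the same. The transition state is early in both members. Within the phenoxy member, at the transition state of the phenoxy member, O5-C1 is further along than C7-C8.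

How evenly do the two bonds change? The synchronicity at the transition state of the trifluoromethyl member, 0.86, is larger than that at the transition state of the phenoxy member, 0.72.

Where does the step end? The reaction energy in electronic energy between the separate, relaxed molecules of the two sides at ωB97M-V/def2-TZVP//B3LYP-D3(BJ)/def2-SVP in the gas phase for the phenoxy member, -24.5 kcal/mol, is lower than that for the trifluoromethyl member, -19.3 kcal/mol.

I also check the second set of barriers. The barrier in electronic energy above the reactant at its lowest located minimum at B3LYP-D3(BJ)/def2-SVP in the gas phase for the trifluoromethyl member, 28.1 kcal/mol, is higher than that for the phenoxy member, 24.0 kcal/mol.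

Does the C7-C8 distance at the transition state go along with the barrier here?

In this pair the lower barrier in electronic energy above the reactant at its lowest located minimum at ωB97M-V/def2-TZVP//B3LYP-D3(BJ)/def2-SVP in the gas phase goes with the longer C7-C8 distance at the transition state.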